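The groups next to the reacting atoms can be read directly off the drawn reaction, `COC(=O)C[C:2]#[N+:5][S-:9].c1cc([C:1]#[CH:4])ccn1>>COC(=O)C[c:2]1[n:5][s:9][c:1](-c2ccncc2)[cH:4]1`. One partner, `COC(=O)C[C:2]#[N+:5][S-:9]`, is a nitrile sulfide: C2, N5 and S9 form a chain in which C2 and N5 are joined by a triple bond, N5 bears a formal positive charge and S9 a formal negative charge. C2 carries a methylene group, and that methylene carries the methyl ester, so the carbonyl group stands one carbon away from the reacting chain. Neither N5 nor S9 carries a substituent. The other partner, `[CH:4]#[C:1]c1ccncc1`, is an alkyne with a triple bond between C1 and C4. C1 is attached to a pyridine ring, para to the ring nitrogen, and C4 is the terminal carbon with its one hydrogen.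

The product, `COC(=O)C[c:2]1[cH:4][c:1](-c2ccncc2)[s:9][n:5]1`, contains a new five-membered ring, an isothiazole, with one sulfur, one nitrogen and three carbons. Going round it, S9 is bonded to N5 and to C1, C1 to C4, C4 to C2, and C2 to N5. Each end of the chain has therefore met one end of the alkyne: S9 the carbon that bears the pyridine ring, C2 the carbon that bears the hydrogen. Two bonds form, C2-C4 and S9-C1. In the drawn product the pyridine ring stands on the carbon next to sulfur, the ester-bearing methylene stands on the carbon next to nitrogen, and the hydrogen stands on the ring carbon between them. The drawings fix these connections and leave open how high the barrier of the step is.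

Energies are electronic, at B3LYP-D3(BJ)/def2-SVP; the barrier is counted from the complex of the two partners; each number in a solvent rests on single points at the gas-phase geometries and is set against the gas phase; 0.5 kcal/mol or less counts as about the same. For this step the calculation finds a barrier of 14.0 kcal/mol in the gas phase. For acetonitrile, the conductor-like model raises the barrier by 1.3 kcal/mol; SMD raises it by 1.6 kcal/mol. For toluene, the conductor-like model raises the barrier by 0.6 kcal/mol; SMD raises it by 0.8 kcal/mol. Of the two solvents in the conductor-like model, acetonitrile gives the higher barrier, by 0.7 kcal/mol. By charge is meant the IAO charge. As drawn, the labelled atoms are C2, N5 and S9 of the nitrile sulfide and C1 and C4 of the alkyne, with C2-C4 and S9-C1 forming and with C2-N5 and C4-C1 losing bond order. At the transition state the labelled atoms bear about as much charge, signs aside, as at the reactant end of the path. In every 100 steps computed alike whose labelled atoms bear about as much charge, signs aside, at the transition state, acetonitrile in the conductor-like model lowers the barrier in 47, raises it in 18 and leaves it about the same in 35: this step belongs to the 18 with the higher barrier; in SMD acetonitrile raises this step's barrier.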